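`C[C:8](C)([N:5]=[CH2:4])[CH2:3]O`

Three bonds decide this step: C8-C3 breaks, C4-H4 breaks, and C3-H4 forms. The starting molecule is `C[C:8](C)([N:5]=[CH2:4])[CH2:3]O`. In it C8 carries two methyl groups, the nitrogen N5 and the methylene carbon C3, and C3 bears the hydroxyl group. N5 is doubly bonded to C4, a terminal carbon with two hydrogens, one of them H4.

What comes out when these changes are made? C3 leaves C8 and takes H4 from C4, which turns the hydroxymethyl group into methanol, `O[CH3:3]`. The other fragment is `C[C:8](C)=[N+:5]=[CH-:4]`, drawn with a positive formal charge on N5 and a negative one on C4. In the drawing, C8-N5 rises to a double bond. The whole step is `C[C:8](C)([N:5]=[CH2:4])[CH2:3]O>>C[C:8](C)=[N+:5]=[CH-:4].O[CH3:3]`.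

How high is the saddle point for such a fragmentation, and where does the product pair lie relative to the reactant? Before any energy the convention has to be set: barriers are counted from the minimum at the reactant end of the path; unless something else is named they are given in electronic energy, in the gas phase, at B3LYP-D3(BJ)/def2-SVP.

The geometries of the saddle point and of the minima on both sides were optimised at B3LYP-D3(BJ)/def2-SVP. There the climb is a barrier in electronic energy above the minimum at the reactant end of the path at B3LYP-D3(BJ)/def2-SVP in the gas phase that comes to 78.6 kcal/mol. The two ends of the path are separated by a reaction energy of 39.3 kcal/mol in electronic energy between the minima at the two ends of the path at B3LYP-D3(BJ)/def2-SVP in the gas phase.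

What does the dispersion term contribute? A single point that leaves it out yields a barrier in electronic energy above the minimum at the reactant end of the path at B3LYP/def2-SVP//B3LYP-D3(BJ)/def2-SVP in the gas phase that comes to 78.2 kcal/mol. The same single points lead to a reaction energy of 36.7 kcal/mol in electronic energy between the minima at the two ends of the path at B3LYP/def2-SVP//B3LYP-D3(BJ)/def2-SVP in the gas phase. As for the term itself, at B3LYP-D3(BJ)/def2-SVP, in electronic energy, the D3(BJ) dispersion term moves the barrier, counted from the minimum at the reactant end of the path, by 0.4 kcal/mol, which counts as about the same.

What does the remaining level say about the same structures? Here the calculation finds a barrier in electronic energy above the minimum at the reactant end of the path at ωB97M-V/def2-TZVP//B3LYP-D3(BJ)/def2-SVP in the gas phase that comes to 86.6 kcal/mol. For the product pair it arrives at a reaction energy of 45.6 kcal/mol in electronic energy between the minima at the two ends of the path at ωB97M-V/def2-TZVP//B3LYP-D3(BJ)/def2-SVP in the gas phase. Set against the level of the geometries, going from B3LYP-D3(BJ)/def2-SVP to ωB97M-V/def2-TZVP//B3LYP-D3(BJ)/def2-SVP, in electronic energy in the gas phase, raises the barrier, counted from the minimum at the reactant end of the path, by 8.0 kcal/mol.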